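In the ylide `C/[N+:4]([CH2-:8])=[CH:5]\C#N`, C5 carries one hydrogen and a cyano group and is joined by a double bond to N4, which bears a methyl group and a formal positive charge; C8, the other neighbour of N4, is a methylene end with a formal negative charge. In the alkene `CC(=O)O[CH:1]=[CH2:2]`, C1 carries one hydrogen and an acetoxy group bound through its oxygen, and C2 is a bare methylene end. The step as drawn is `C/[N+:4]([CH2-:8])=[CH:5]\C#N.CC(=O)O[CH:1]=[CH2:2]>>CC(=O)O[C@@H:1]1[C@H:5](C#N)[N:4](C)[CH2:8][CH2:2]1`.

As drawn, from left to right, this step is a 1,3-dipolar cycloaddition of an azomethine ylide to an alkene.

The product `CC(=O)O[C@@H:1]1[C@H:5](C#N)[N:4](C)[CH2:8][CH2:2]1` is an uncharged five-membered ring made up of C1, C5, N4, C8 and C2. C5-C1 forms, linking the carbon that bears the cyano group to the carbon that bears the acetoxy group. C8-C2 forms as well, linking the two methylene ends. C1-C2 drops to a single bond. The carbon-nitrogen double bond of the ylide is drawn as a single bond in the product, and both formal charges are absent there. No atom departs, and the drawing shows no bond broken outright. In the product, C1 and C5 are stereocentres, each drawn with a defined configuration.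

Electronic energies in the gas phase are used throughout; only the level of the energy changes: the geometries are those of B3LYP-D3(BJ)/def2-SVP; a reaction energy is the difference between the separate, relaxed molecules of the two sides. From M06-2X/def2-TZVP to ωB97M-V/def2-TZVP this step's reaction energy goes from -61.6 kcal/mol to -66.4 kcal/mol: the reaction energy shifts by -4.8 kcal/mol. In this class, with 449 steps counted, the shift has its median at -4.5 kcal/mol; -5.3 kcal/mol to -3.6 kcal/mol holds eight of ten; this step, one of those counted, lies inside that span. Given a further step of the class, the estimate of the reaction energy at ωB97M-V/def2-TZVP is the value at M06-2X/def2-TZVP less 4.5 kcal/mol, give or take 0.9 kcal/mol, that span's farthest reach from its median; such a margin covers the move from one level to the other and says nothing of the error left at the second. For this step the rule yields -61.6 kcal/mol less 4.5 kcal/mol, that is -66.1 kcal/mol; the value computed at ωB97M-V/def2-TZVP is -66.4 kcal/mol, 0.3 kcal/mol away, inside the margin.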